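`[CH:3]#[N+:2][O-:4].COC(=O)[C:7](Br)=[CH2:5]`

Student: When somebody quotes "the barrier" for this cycloaddition, which number do they mean?

Tutor: Start with the ring in which the bonds change. Five atoms make it up: C3, N2 and O4 from `[CH:3]#[N+:2][O-:4]`, and C5 and C7 from `COC(=O)[C:7](Br)=[CH2:5]`. C3 is the carbon end of the three-atom unit and O4 is its oxygen end, which carries the formal negative charge, with the positive one on N2 between them. C5 is the methylene end of the alkene, and C7 bears both the bromine and the ester group. The C3-C5 bond forms and the O4-C7 bond forms, which closes the ring of `COC(=O)[C@:7]1(Br)[O:4][N:2]=[CH:3][CH2:5]1`. Within that ring, C5-C7 drops to a single bond, and the triple bond drawn between C3 and N2 is drawn double in the product.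

There is one saddle point between the two sides. How high does it lie, and above what? A number means something only once both questions have an answer. A convention comes in here: energies are given in electronic energy at ωB97M-V/def2-TZVP//B3LYP-D3(BJ)/def2-SVP in the gas phase, unless something else is named, and a barrier is counted from the separated molecules. Under that convention the calculation gives a 12.2 kcal/mol barrier in electronic energy above the separated molecules at ωB97M-V/def2-TZVP//B3LYP-D3(BJ)/def2-SVP in the gas phase.

Now the starting point of the count. Two molecules that approach each other can settle into a complex on the way to the saddle point, and that complex is a zero of its own. Counting from there, the same saddle point stands for a 16.4 kcal/mol barrier in electronic energy above the complex of the two partners at ωB97M-V/def2-TZVP//B3LYP-D3(BJ)/def2-SVP in the gas phase. How far apart do the two zeros lie at the level of the geometry itself? There, counted from the complex of the two partners the barrier in electronic energy at B3LYP-D3(BJ)/def2-SVP in the gas phase is 5.7 kcal/mol higher than counted from the separated molecules. One caution: in a basis of this size each partner borrows the other's basis functions once the two are close, which lowers the complex and the transition state by a few kcal/mol against the separated molecules (basis-set superposition).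

Next, the level of theory. The geometries stay as they are and only the energy on them is evaluated anew. Set side by side, the barrier in electronic energy above the separated molecules in the gas phase, always with the saddle point and the minima on both sides as optimised at B3LYP-D3(BJ)/def2-SVP, comes to 6.9 kcal/mol at B3LYP-D3(BJ)/def2-SVP, 10.6 kcal/mol at M06-2X/6-31G(d), 8.6 kcal/mol at PBE0-D3(BJ)/def2-TZVP, 11.2 kcal/mol at ωB97X-D/def2-SVP and 12.2 kcal/mol at ωB97M-V/def2-TZVP. Each of these can also be read as a shift against the geometry's own level. For one of them, set against B3LYP-D3(BJ)/def2-SVP, PBE0-D3(BJ)/def2-TZVP//B3LYP-D3(BJ)/def2-SVP raises the barrier, counted from the separated molecules, by 1.7 kcal/mol, both in electronic energy in the gas phase. For another, set against B3LYP-D3(BJ)/def2-SVP, M06-2X/6-31G(d)//B3LYP-D3(BJ)/def2-SVP raises the barrier, counted from the separated molecules, by 3.7 kcal/mol, both in electronic energy in the gas phase. For a third, set against B3LYP-D3(BJ)/def2-SVP, ωB97X-D/def2-SVP//B3LYP-D3(BJ)/def2-SVP raises the barrier, counted from the separated molecules, by 4.3 kcal/mol, both in electronic energy in the gas phase.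

Last comes the medium, with a continuum placed around the same structures. What does acetonitrile do to the count? By one model, going from the gas phase to a conductor-like polarizable continuum model of acetonitrile at B3LYP-D3(BJ)/def2-SVP, in electronic energy, moves the barrier, counted from the separated molecules, by 0.7 kcal/mol, which counts as about the same. By the other model of the same solvent, going from the gas phase to the SMD (solvation model based on density) continuum model of acetonitrile at B3LYP-D3(BJ)/def2-SVP, in electronic energy, moves the barrier, counted from the separated molecules, by 0.3 kcal/mol, which counts as about the same. And toluene? Here, going from the gas phase to a conductor-like polarizable continuum model of toluene at B3LYP-D3(BJ)/def2-SVP, in electronic energy, moves the barrier, counted from the separated molecules, by 0.5 kcal/mol, which counts as about the same. In the remaining model, going from the gas phase to the SMD (solvation model based on density) continuum model of toluene at B3LYP-D3(BJ)/def2-SVP, in electronic energy, moves the barrier, counted from the separated molecules, by 0.1 kcal/mol, which counts as about the same.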